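Student: Which bonds have to be made and broken in this step, and what is each molecule on the two sides?

Tutor: In `CO[C:2]1=[C:8](C)[C@H:3]2[CH:4]=[C:10](C(F)(F)F)[C@@H:6]1[C:7](=O)[O:11]2>>O=[C:7]=[O:11].CO[c:2]1[cH:6][c:10](C(F)(F)F)[cH:4][cH:3][c:8]1C`, the two bonds that have to break are C6-C7 and C3-O11, and no bond joins two atoms that were apart in the reactant. As drawn, from left to right, this step is a retro-Diels-Alder loss of carbon dioxide from the bicyclic adduct of a 2-pyrone and an alkyne.

Start with the adduct. Its skeleton has two bridgehead carbons, C3 and C6, each bearing one hydrogen. Three bridges of two atoms each join them. One bridge is C8 and C2, drawn with a double bond between them; C2 bears a methoxy group and C8 a methyl group. Another is C4 and C10, also drawn with a double bond; C4 bears a hydrogen and C10 the trifluoromethyl group. The third bridge is C7 and O11: C7 is bonded to C6 and carries a doubly bonded oxygen, while O11 is bonded to C3.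

Now the product side. The bridge of C7 and O11 is one product, carbon dioxide. O11-C7 rises to a double bond there, giving C7 a double bond to each oxygen. The other product is a benzene ring. Its ring atoms run C2, C6, C10, C4, C3, C8 and back to C2. C6-C10 and C4-C3, single in the adduct, gain double-bond character, as do C6-C2 and C3-C8. C10-C4 and C2-C8 are ring bonds of the benzene ring as well.

A reaction energy is the difference between the separate, relaxed molecules of the two sides; electronic energies in the gas phase are used throughout; both levels are run on one set of geometries, from B3LYP-D3(BJ)/def2-SVP. This step's reaction energy is -48.9 kcal/mol at B3LYP-D3(BJ)/def2-SVP and -54.9 kcal/mol at B3LYP-D3(BJ)/def2-TZVP, a shift of -6.0 kcal/mol. Among the 367 steps counted for this class, the median shift is -5.2 kcal/mol, with eight of ten between -6.1 kcal/mol and -4.8 kcal/mol; this step, one of those counted, lies inside that span. As to a further step of the class, the estimate of the reaction energy at B3LYP-D3(BJ)/def2-TZVP is the value at B3LYP-D3(BJ)/def2-SVP less 5.2 kcal/mol, with a margin of 0.9 kcal/mol, that span's farthest reach from its median; it is the shift's spread that the margin measures: how near either level comes to the true value is another matter. This step by the rule: -48.9 kcal/mol less 5.2 kcal/mol comes to -54.1 kcal/mol, where B3LYP-D3(BJ)/def2-TZVP gives -54.9 kcal/mol, a gap of 0.8 kcal/mol, inside the margin. This step's reaction energy is better taken from ωB97M-V/def2-TZVP, which on the same geometries gives -46.3 kcal/mol.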